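Problem: the cyclobutanone `CC1(O)CC(=O)C1(C)C` splits into an enol and ketene, `C[C:1]1(O)[CH2:2][C:4](=O)[C:5]1(C)C>>C[C:1](O)=[C:5](C)C.O=[C:4]=[CH2:2]`. How high is the barrier above the reactant, and where between the two sides does the transition state stand? Answer in the following convention. The saddle point and the energies are the RGD1 data set's: electronic energies at B3LYP-D3/TZVP in the gas phase, each side as the set optimised it, each molecule on its own. The set assigned the saddle point to this reaction with a trained classifier and reports no path followed from it at a DFT level. Bond orders (Wiberg, IAO basis) and IAO charges are ours, at B3LYP-D3(BJ)/def2-SVP on the set's geometries.

Solution. Read the structures. The reactant is a four-membered ring made of C1, C2, C4 and C5. C1 bears a methyl and a hydroxyl group, C2 is the methylene, C4 is the carbonyl carbon, C5 bears two methyl groups. In the products C1 and C5 sit in the enol `C[C:5](C)=[C:1](C)O`, while C2 and C4 sit in ketene `[CH2:2]=[C:4]=O`. So two ring bonds go: C1-C2 breaks and C5-C4 breaks. The other two ring bonds stay, and C1-C5 rises to a double bond, as C2-C4 rises to a double bond. The reacting atoms form a ring of four atoms at the transition state.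

How do the two breaking bonds compare at the saddle point? The optimised structure has lengths of 2.59 Å for C1-C2 and 1.67 Å for C5-C4 at the transition state. In bond order, C1-C2 has made 73% of its change in bond order, and C5-C4 has made 21% of its change in bond order. Which is further along? At the transition state, C1-C2 is further along than C5-C4.

Where does that place the saddle point? On average the two breaking bonds stand at 47% of their change in bond order at the transition state, and the transition state is central.

How high is the climb? The calculation gives a barrier of 35.5 kcal/mol above the reactant. For the products it finds an 18.4 kcal/mol reaction energy. The way back has a 17.1 kcal/mol reverse barrier above the separate products.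

In short: a barrier of 35.5 kcal/mol above the reactant at B3LYP-D3/TZVP; a central transition state.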